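The bonds to be made and broken go by their atom labels in `CN(C)C(=O)C[CH2:2][c:9]1[n:8][o:1][c:3](=O)[o:7]1>>CN(C)C(=O)C[CH2:2][N:8]=[C:9]=[O:7].O=[C:3]=[O:1]`. The step drawn here, read from left to right, is a loss of carbon dioxide from a dioxazolone to an isocyanate (the Lossen type). The reactant is a five-membered ring of C9, N8, O1, C3 and O7, with a carbonyl oxygen on C3 and a side chain on C9. That chain is joined to the ring through the methylene carbon C2, and a second methylene links C2 to the dimethylamide group. The product side holds two molecules: the isocyanate `CN(C)C(=O)C[CH2:2][N:8]=[C:9]=[O:7]` and carbon dioxide `O=[C:3]=[O:1]`. One bond is new, C2-N8, and it puts the chain on the nitrogen. Three bonds are gone. C2-C9 breaks, and the chain leaves the ring carbon. N8-O1 breaks, and this is the one nitrogen-oxygen bond of the ring. C3-O7 breaks as well, and C3 departs with O1 and its carbonyl oxygen as the carbon dioxide. In that molecule O1-C3 rises to a double bond. In the isocyanate C9-O7 rises to a double bond. The carbon that changes partners, C2, is a plain methylene carbon, one methylene away from the amide carbonyl carbon. N8 and O1 carry no substituent in the ring.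

A single level serves throughout, B3LYP-D3(BJ)/def2-SVP in the gas phase, for geometries and harmonic frequencies too; in this class one molecule becomes two; each reaction energy is the difference between the separate, relaxed molecules of the two sides: what the product side has, less what the reactant side has; each species counts as an ideal gas at 1 atm, 298.15 K. For this step the calculation gives a reaction energy of -38.9 kcal/mol in electronic energy and of -52.6 kcal/mol in free energy: its correction is -13.7 kcal/mol. One molecule ends as two, so vibration has turned into free motion: the entropy term alone comes to -12.4 kcal/mol; zero-point energy and thermal enthalpy make up the other -1.3 kcal/mol of the correction. Over all 8,144 computed steps in which one molecule becomes two, whatever their class, none larger than 24 non-hydrogen atoms, the corrections centre on a median of -15.1 kcal/mol, with four in five between -17.1 kcal/mol and -13.3 kcal/mol; where no class is known, take 15.1 kcal/mol off the electronic reaction energy and keep a margin of 2.0 kcal/mol. The margin is too narrow for some kinds of splitting, though, which take off about 18 kcal/mol. Counting this class alone, 256 steps give a median correction of -14.1 kcal/mol, four in five between -14.6 kcal/mol and -13.7 kcal/mol; this step's own correction lies at the upper end of that range. The finer rule puts the reaction energy in free energy of a further step of the class at its electronic reaction energy less 14.1 kcal/mol, margin 0.5 kcal/mol (how far that range reaches from its median); neither margin says how accurate a reaction energy is at this level: each measures the spread of the correction. For this step the coarser estimate is -54.0 kcal/mol, the computed value -52.6 kcal/mol: 1.4 kcal/mol away, inside the coarser rule's margin of 2.0 kcal/mol. Worked with the class's median, -38.9 kcal/mol less 14.1 kcal/mol comes to -53.0 kcal/mol, 0.4 kcal/mol from the computed -52.6 kcal/mol, inside the class's margin of 0.5 kcal/mol; on this step the class's rule is the closer of the two.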